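`Brc1ccc([C:5]#[N+:9][N-:7][C:8](c2ccccc2)=[O:1])cc1`

Look at the groups on the reacting atoms in this reaction as drawn: a para-bromophenyl ring on C5, a phenyl ring on C8, and a carbonyl oxygen, O1, on that same carbon: `Brc1ccc([C:5]#[N+:9][N-:7][C:8](c2ccccc2)=[O:1])cc1>>Brc1ccc(-[c:5]2[o:1][c:8](-c3ccccc3)[n:7][n:9]2)cc1`.

The step drawn here, read from left to right, is a ring closure of an N-acyl nitrile imine to a 1,3,4-oxadiazole.

What is the molecule on the left? It is an open chain between two aryl rings: C5 is tied by a triple bond to N9, N9 is bonded to N7, and N7 is bonded to C8. You can see two formal charges side by side in that chain, plus on N9 and minus on N7.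

What is the molecule on the right? It is a neutral ring compound, with a five-membered ring of one oxygen, two nitrogens and two carbons, and an aryl group on each of those two carbons.

Which bond is new? C5-O1 forms, and that new bond closes the ring. You can count the neighbours to see it: C5 has two on the left and three on the right, and O1 has one on the left and two on the right.

Which bonds are gone? None: every pair of atoms bonded on the left is still bonded on the right.

What about the drawn order of the bonds you already have? C8-O1, a double bond on the left, drops to a single bond. N7-C8, a single bond on the left, rises to a double bond. C5-N9, a triple bond on the left, drops to a double bond inside the ring.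

The comparison is of electronic energies in the gas phase; a reaction energy is the difference between the reactant and the product, each at its lowest located minimum; the two levels differ in how the energy is computed, not in the structures: the geometries are those of B3LYP-D3(BJ)/def2-SVP.

This step's reaction energy reads -32.7 kcal/mol at B3LYP-D3(BJ)/def2-SVP and -31.9 kcal/mol at B3LYP-D3(BJ)/def2-TZVP; the shift is +0.8 kcal/mol.

Within the class, over 134 counted steps, the median shift is +0.9 kcal/mol, with eight of ten between +0.1 kcal/mol and +1.4 kcal/mol; this step, one of those counted, lies inside that span.

For a further step of this class, the estimate of the reaction energy at B3LYP-D3(BJ)/def2-TZVP is the value at B3LYP-D3(BJ)/def2-SVP plus 0.9 kcal/mol, give or take 0.8 kcal/mol, as far as that span reaches from the median; that margin is on the change of level alone.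

On this step: -32.7 kcal/mol plus 0.9 kcal/mol gives -31.8 kcal/mol; the value computed at B3LYP-D3(BJ)/def2-TZVP is -31.9 kcal/mol, a gap of 0.1 kcal/mol, inside the margin. This step's reaction energy is better taken from ωB97M-V/def2-TZVP, which on the same geometries gives -41.6 kcal/mol.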